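The question is which way round `COC(=O)Oc1cccc([C:2]#[N+:1][S-:9])c1` adds to `Cl[C:8]#[CH:5]`, and how high the barrier of each orientation is.

Start with what the drawing shows. C2 carries the aryl ring, and that ring holds a carbonate ester group in the meta position. N1 stands between C2 and S9 and has a formal positive charge. S9 has a formal negative charge and carries no substituent. The alkyne has two different ends: C8 bears the chlorine and C5 bears a hydrogen. C2 and S9 are the two ends of the three-atom chain, and each of them must find a new partner among the alkyne carbons. Either alkyne carbon can go to either end.

That gives a fork. On the substituted carbon at sulfur path, C2-C5 forms and S9-C8 forms, and the chlorine ends up on the ring carbon bonded to sulfur: `COC(=O)Oc1cccc([C:2]#[N+:1][S-:9])c1.Cl[C:8]#[CH:5]>>COC(=O)Oc1cccc(-[c:2]2[n:1][s:9][c:8](Cl)[cH:5]2)c1`. On the substituted carbon at carbon path, C2-C8 forms and S9-C5 forms, and the chlorine ends up on the ring carbon bonded to C2: `COC(=O)Oc1cccc([C:2]#[N+:1][S-:9])c1.Cl[C:8]#[CH:5]>>COC(=O)Oc1cccc(-[c:2]2[n:1][s:9][cH:5][c:8]2Cl)c1`. Both products contain a five-membered ring in which nitrogen and sulfur are neighbours.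

The forecaster reasoned that S9 would be the soft, nucleophilic end of the chain and that C2 would be its electrophilic end. It thought that the chlorine would pull electrons from C8 by induction and leave C5 with the greater electron density. The forecaster reasoned that the natural pairing would therefore join S9 to C8 and C2 to C5. It judged that a chlorine on the carbon bonding to C2 would press against the aryl ring, while one next to the bare sulfur should cost little. The forecaster expected that the substituted carbon at sulfur path would have the lower barrier.

Unless something else is named, an energy here is an electronic energy at ωB97M-V/def2-TZVP on geometries from B3LYP-D3(BJ)/def2-SVP in the gas phase, and a barrier is counted from the separated molecules. On the two barriers, the blind forecast that the substituted carbon at sulfur path would have the lower barrier does not hold: the barrier in electronic energy above the separated molecules at ωB97M-V/def2-TZVP//B3LYP-D3(BJ)/def2-SVP in the gas phase on the substituted carbon at carbon path, 11.7 kcal/mol, and that on the substituted carbon at sulfur path, 11.2 kcal/mol, are about the same.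

What do the two forming bonds look like at each saddle point? The optimised structure has lengths of 2.31 Å for C2-C5 and 2.77 Å for S9-C8 at the transition state of the substituted carbon at sulfur path. Its rival has lengths of 2.38 Å for C2-C8 and 2.66 Å for S9-C5 at the transition state of the substituted carbon at carbon path.

Progress along these bonds is read on one scale: bond orders are Wiberg bond orders in the IAO basis, at B3LYP-D3(BJ)/def2-SVP. How far have the forming bonds come at the two saddle points? The mean share of their change in bond order that the two forming bonds have made at the transition state of the substituted carbon at carbon path, 19%, and that at the transition state of the substituted carbon at sulfur path, 18%, are about the same. On the position of the saddle point along the reaction, the transition state is early in both paths.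

Within each saddle point, the two forming bonds can also be set against each other. At the transition state of the substituted carbon at sulfur path, C2-C5 and S9-C8 are about equally far along, and the balance between them comes out as a synchronicity of 0.98 at the transition state of the substituted carbon at sulfur path. S9-C5 and C2-C8 are about equally far along at the transition state of the substituted carbon at carbon path, and here the balance comes out as a synchronicity of 0.93 at the transition state of the substituted carbon at carbon path.

The gap between the two barriers is the next thing to state. The barrier in electronic energy above the separated molecules at ωB97M-V/def2-TZVP//B3LYP-D3(BJ)/def2-SVP in the gas phase of the substituted carbon at sulfur path and that of the substituted carbon at carbon path lie 0.5 kcal/mol apart, which counts as about the same. In the calculation, the substituted carbon at sulfur path and the substituted carbon at carbon path lie too close to name a winner.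

Now the two products. For the overall change from the starting molecules to each ring, the reaction energy in electronic energy between the separate, relaxed molecules of the two sides at ωB97M-V/def2-TZVP//B3LYP-D3(BJ)/def2-SVP in the gas phase on the substituted carbon at carbon path, -91.3 kcal/mol, and that on the substituted carbon at sulfur path, -91.2 kcal/mol, are about the same.

The same pair of saddle points has a second pair of barriers: the barrier in electronic energy above the separated molecules at B3LYP-D3(BJ)/def2-SVP in the gas phase on the substituted carbon at carbon path, 8.0 kcal/mol, and that on the substituted carbon at sulfur path, 7.4 kcal/mol, are about the same.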